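`C[CH:1]=[C:3]=O.CC(C)(C)[CH:5]=[O:8]>>CC(C)(C)[C@@H:5]1[C@@H:1](C)[C:3](=O)[O:8]1`

`O=[C:3]=[CH:1]F.CC(C)(C)[CH:5]=[O:8]>>CC(C)(C)[C@H:5]1[C@H:1](F)[C:3](=O)[O:8]1`

Read from left to right, both reactions drawn here are of one class: each is a [2+2] cycloaddition of a ketene with a carbonyl compound to a beta-lactone.

The single change between the two structures is the group on C1: the methyl member carries a methyl group there, and the fluoro member carries a fluoro group. In each member, C1 also bears one hydrogen and is joined by a double bond to C3, the central carbon of the ketene, which in turn is doubly bonded to the ketene oxygen. The partner is the same in both members: an aldehyde whose carbonyl carbon C5 bears one hydrogen and a tert-butyl group, with O8 as its carbonyl oxygen. Two bonds form in each reaction, C1-C5 and C3-O8. In the drawn products, C1-C3 drops to a single bond and C5-O8 drops to a single bond. The varied group therefore stands directly on a reacting atom, one that gains a bond to C5. Each product is a beta-lactone, built on a four-membered ring of three carbons and one oxygen. In that lactone, C3 is the carbonyl carbon, C5 carries the tert-butyl group, and C1 carries the methyl or fluoro group.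

Which barrier is the lower is said only for gaps over 1.0 kcal/mol; the level and the medium stay the same throughout: B3LYP-D3(BJ)/def2-SVP, in the gas phase; for either member a barrier is the height above the separated molecules; both kinds of energy rest on the geometries computed at B3LYP-D3(BJ)/def2-SVP, and the harmonic frequencies are computed there too; the zero-point-corrected energy is the electronic energy plus the zero-point energy of the harmonic vibrations.

In electronic energy the barrier is 18.3 kcal/mol for the methyl member and 7.2 kcal/mol for the fluoro member: the two lie 11.1 kcal/mol apart, and the fluoro member has the lower barrier.

For the methyl member the barrier in the zero-point-corrected energy is 20.0 kcal/mol, for the fluoro member it is 9.0 kcal/mol; between the two lies a gap of 11.0 kcal/mol, the fluoro member being the lower.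

Going from electronic energy to the zero-point-corrected energy, the barrier of the methyl member moves by +1.7 kcal/mol, that of the fluoro member by +1.8 kcal/mol; the gap, the fluoro member's barrier less the methyl member's, goes from -11.1 kcal/mol to -11.0 kcal/mol: a move of 0.1 kcal/mol.

Across 461 counted pairs of 357 reactions in this class, the sizes of the moves have these medians: 1.6 kcal/mol for a barrier, 0.1 kcal/mol for a gap; for eight of ten gaps the move is 0.3 kcal/mol or less; where the gap is called in electronic energy, in 338 pairs, the order holds in the zero-point-corrected energy in 333, turns in none and is too close to call in 5; this pair is among those counted.

If a further pair of this class is in question, carry the gap over from electronic energy to the zero-point-corrected energy unchanged and allow 0.3 kcal/mol, which covers eight cases of ten; a barrier by itself moves by 1.6 kcal/mol in the median, at least twice as far as a gap (0.1 kcal/mol); how true the harmonic treatment is lies outside these numbers.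

This pair's gap moves by 0.1 kcal/mol, within the 0.3 kcal/mol that eight of ten keep; the order of the two holds, with the fluoro member the lower in electronic energy as in the zero-point-corrected energy.

How often such an estimate holds was counted on some computed cases of the class; for further cases it may hold less often.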